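Both reactants, `C[C@@:7]1(c2c(F)c(F)c(F)c(F)c2F)[CH:9]=[CH:8][O:5]1` and `C[C@:7]1(c2ccc(Br)cc2)[CH:9]=[CH:8][O:5]1`, are four-membered rings of O5, C8, C9 and C7, with a double bond between C8 and C9 as drawn. C8 and C9 each carry one hydrogen, while C7 carries a methyl group and an aryl group. On opening, O5-C7 breaks. O5-C8 rises to a double bond, C9-C7 rises to a double bond, and C8-C9 drops to a single bond. The two members differ only in the aryl group, pentafluorophenyl in one and 4-bromophenyl in the other. The varied group stands directly on C7, an atom that loses a bond.

The forecaster reasoned that O5 would pull electron density toward itself as the bond stretched and that C7 would turn partly positive. A group on C7 able to donate density should lower the barrier, and one that withdraws density should raise it. The 4-bromophenyl group was expected to withdraw only mildly and still donate through its ring. The pentafluorophenyl group was expected to withdraw strongly and donate poorly. The forecaster also argued that its two ortho fluorines would twist the ring and cost it conjugation. The forecaster concluded that the 4-bromophenyl member would have the lower barrier. It also guessed the size of the gap.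

The level is ωB97M-V/def2-TZVP//B3LYP-D3(BJ)/def2-SVP in the gas phase and the energies are given in electronic energy, unless something else is named; a barrier is counted from the reactant at its lowest located minimum. The order of the two barriers: the blind forecast that the 4-bromophenyl member would have the lower barrier holds: the barrier in electronic energy above the reactant at its lowest located minimum at ωB97M-V/def2-TZVP//B3LYP-D3(BJ)/def2-SVP in the gas phase for the 4-bromophenyl member, 26.2 kcal/mol, is lower than that for the pentafluorophenyl member, 28.4 kcal/mol. The blind forecast of 2.5 kcal/mol for the gap by which the 4-bromophenyl member would lie below the other, both barriers taken in electronic energy above the reactant at its lowest located minimum at ωB97M-V/def2-TZVP//B3LYP-D3(BJ)/def2-SVP in the gas phase, came out 0.3 kcal/mol too large, which counts as a hit. The barrier in electronic energy above the reactant at its lowest located minimum at ωB97M-V/def2-TZVP//B3LYP-D3(BJ)/def2-SVP in the gas phase of the 4-bromophenyl member lies 2.2 kcal/mol below that of the pentafluorophenyl member.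

Next comes O5-C7, the bond that ends on the substituted carbon. The calculation finds an O5-C7 distance of 2.05 Å at the transition state of the pentafluorophenyl member, beside an O5-C7 distance of 2.08 Å at the transition state of the 4-bromophenyl member. Charges are IAO charges and bond orders are Wiberg bond orders in the IAO basis, at B3LYP-D3(BJ)/def2-SVP. For the two atoms of that bond, the two members are about the same in the charge on O5 and the charge on C7, all at the transition state. As for the position along the path, the transition state is central in both members. The step ends in the open-chain aldehyde, and the reaction energy in electronic energy between the separate, relaxed molecules of the two sides at ωB97M-V/def2-TZVP//B3LYP-D3(BJ)/def2-SVP in the gas phase for the pentafluorophenyl member, -24.7 kcal/mol, and that for the 4-bromophenyl member, -23.9 kcal/mol, are about the same. Beside these stands a second pair of barriers: the barrier in electronic energy above the reactant at its lowest located minimum at B3LYP-D3(BJ)/def2-SVP in the gas phase for the pentafluorophenyl member, 23.9 kcal/mol, is higher than that for the 4-bromophenyl member, 21.4 kcal/mol.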